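In the reactant `CCC[C:11]1=[CH:5][C@:1]2(C)[N:9]=[N:6][C@H:3]1[N:8]=[N:10]2`, the bridgehead C1 carries a methyl group and the bridgehead C3 a hydrogen. A propyl group stands on C11, the alkene carbon bonded to C3, and a hydrogen stands on C5, the alkene carbon bonded to C1. The step as drawn is `CCC[C:11]1=[CH:5][C@:1]2(C)[N:9]=[N:6][C@H:3]1[N:8]=[N:10]2>>CCC[c:11]1[cH:3][n:6][n:9][c:1](C)[cH:5]1.[N:8]#[N:10]`. The step drawn here, read from left to right, is a retro-Diels-Alder loss of dinitrogen from the bicyclic adduct of an azine and an alkyne.

Three bridges of two atoms each link C1 and C3 in the reactant: C5 and C11, N9 and N6, and N10 and N8, each pair joined by a double bond. The bridge of N10 and N8 is the one lost. Two bonds break, C1-N10 and N8-C3. No pair of atoms that stands unbonded in the reactant is bonded on the product side. The larger product is the pyridazine `CCC[c:11]1[cH:3][n:6][n:9][c:1](C)[cH:5]1`, a ring of six atoms that runs through C1, C5, C11, C3, N6 and N9. In it, C1-N9 and C3-N6, single in the reactant, gain double-bond character, as do C1-C5 and C3-C11. N6-N9 and C5-C11, each drawn double in the reactant, become ring bonds of the pyridazine. N10-N8, double in the reactant, rises to a triple bond in dinitrogen `[N:8]#[N:10]`, the other product.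

Energies, geometries and harmonic frequencies alike come from B3LYP-D3(BJ)/def2-SVP, gas phase; throughout this class one molecule becomes two; for both reaction energies the reactant side's energy is taken off the product side's: a difference between the separate, relaxed molecules of the two sides. In electronic energy the reaction energy is -58.7 kcal/mol, with zero-point energy -61.1 kcal/mol: this step's correction comes to -2.4 kcal/mol. Zero-point energy is what vibrations hold even at absolute zero, and the correction is its change from the reactant side to the product side; two molecules made from one have fewer vibrations together than the one had. Taking every class together, over 8,900 computed steps in which one molecule becomes two, none larger than 27 non-hydrogen atoms, the middle one of the corrections is -3.7 kcal/mol; four in five stay between -5.0 kcal/mol and -2.4 kcal/mol; so the rule by the count of molecules reads, for a step of no known class: its electronic reaction energy less 3.7 kcal/mol, with 1.3 kcal/mol as the margin. Counting this class alone, 54 steps give a median correction of -2.4 kcal/mol, four in five between -2.5 kcal/mol and -2.2 kcal/mol; this step's own correction lies inside that range. For a further step of the class: take 2.4 kcal/mol off its electronic reaction energy to obtain the one with zero-point energy; margin 0.2 kcal/mol, and at least four in five of the counted corrections lie that near the median; the margins told here describe the correction's spread, not the reaction energy's accuracy. For this step the count of molecules alone leads to -62.4 kcal/mol, the calculation to -61.1 kcal/mol: a gap of 1.3 kcal/mol, inside the count's margin of 1.3 kcal/mol. The class's rule on this step: -58.7 kcal/mol less 2.4 kcal/mol gives -61.1 kcal/mol, which is the computed value to the tenth; of the two the class's rule lands nearer.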